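In `CC[N+:8](=[CH2:1])[O-:9].FC(F)(F)C[C:7]#[CH:3]>>CC[N:8]1[CH2:1][C:7](CC(F)(F)F)=[CH:3][O:9]1` you have to make two bonds, C1-C7 and O9-C3. Read the drawing again and you see that C1-N8 drops to a single bond, while C7-C3 goes from a triple bond to a double bond. What do you get? C7 is joined to C1 and C3 to O9, so a ring of five atoms closes: C1, N8, O9, C3 and C7. The side chain with the trifluoromethyl group stays on C7.

Now the second reaction. The alkyne `FC(F)(F)C[C:7]#[CH:3]` stays as it is. The partner `CC[N+:8](=[CH2:1])[O-:9]` carries an ethyl group on N8; exchange it for a (methoxycarbonyl)methyl group and you have `COC(=O)C[N+:8](=[CH2:1])[O-:9]`. Nothing else differs. Where does the change sit? On N8, an atom that gains no new bond, but N8 is bonded directly to C1 and O9, and each of those two atoms gains one.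

So you have two questions. What does the group on N8 do to the barrier? And what, if anything, differs at the transition state, bond by bond?

Start with the energy. Energies are given in electronic energy at ωB97M-V/def2-TZVP//B3LYP-D3(BJ)/def2-SVP in the gas phase and a barrier is counted from the separated molecules, unless something else is named. For this pair, going from the ethyl member to the (methoxycarbonyl)methyl member lowers the barrier in electronic energy above the separated molecules at ωB97M-V/def2-TZVP//B3LYP-D3(BJ)/def2-SVP in the gas phase by 3.5 kcal/mol, from 12.9 kcal/mol to 9.4 kcal/mol.

Go now to the transition states, where the reacting atoms form a ring of five atoms. Take C1-C7, whose carbon C1 is bonded to N8. What happens to its length? In the calculation, C1-C7 at the transition state of the (methoxycarbonyl)methyl member, 2.23 Å, is longer than that bond at the transition state of the ethyl member, 2.19 Å. And O9-C3, whose oxygen is the other neighbour of N8? The optimised structures show O9-C3 at 2.08 Å at the transition state of the ethyl member, and O9-C3 at 2.11 Å at the transition state of the (methoxycarbonyl)methyl member.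

Lengths are one measure, progress is another. A word on terms: by bond order is meant the Wiberg bond order in the IAO basis, at B3LYP-D3(BJ)/def2-SVP. Which of the two new bonds has come further in each member? At the transition state of the ethyl member, C1-C7 and O9-C3 are about equally far along, and at the transition state of the (methoxycarbonyl)methyl member, C1-C7 and O9-C3 are about equally far along. Now set the members side by side: the two members are about the same in the mean share of their change in bond order that the two forming bonds have made and the synchronicity, all at the transition state. And where on the path does the saddle point stand? The transition state is early in both members.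

Turn to the other end of the step, the rings `CCN1CC(CC(F)(F)F)=CO1` and `COC(=O)CN1CC(CC(F)(F)F)=CO1`. The reaction energy in electronic energy between the separate, relaxed molecules of the two sides at ωB97M-V/def2-TZVP//B3LYP-D3(BJ)/def2-SVP in the gas phase for the ethyl member, -51.2 kcal/mol, is higher than that for the (methoxycarbonyl)methyl member, -54.3 kcal/mol.

Last, place the barriers from the geometry's own level beside the pair you have seen, and judge for yourself how far the effect hangs on the level: the barrier in electronic energy above the separated molecules at B3LYP-D3(BJ)/def2-SVP in the gas phase for the ethyl member, 6.7 kcal/mol, is higher than that for the (methoxycarbonyl)methyl member, 2.8 kcal/mol.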